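I start with the structure as drawn: `[CH3:3][C@@H:5]([O:9][CH:6]=[O:1])c1ccccc1F`. C5 carries the aryl ring, a hydrogen, the methyl carbon C3 and the formate oxygen O9. C3 holds H3. O9 is bonded to C6, and C6 bears the carbonyl oxygen O1. The reaction as drawn is `Fc1ccccc1[C@@H:5]([CH3:3])[O:9][CH:6]=[O:1]>>Fc1ccccc1[CH:5]=[CH2:3].[O:9]=[CH:6][OH:1]`. I trace the ring of the transition state: H3, C3, C5, O9, C6, O1. Six atoms. H3-O1 forms. H3-C3 breaks. C5-O9 breaks. C3-C5 rises to a double bond, O9-C6 rises to a double bond, and C6-O1 drops to a single bond. I commit to that list.

The other member is `[CH3:3][C@@H:5]([O:9][CH:6]=[O:1])c1c(F)c(F)c(F)c(F)c1F`. The group on C5 is what differs: 2-fluorophenyl in one member, pentafluorophenyl in the other. That group sits directly on C5, a reacting atom. The fluorines stand on the ring, outside the six reacting atoms.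

The forecaster reasoned that C5-O9 would break ahead of the transfer of H3. It reasoned that C5 would then carry a share of positive charge at the saddle point. The forecaster expected the aryl ring to stabilize that charge by conjugation. It argued that a ring loaded with fluorines would be a poor donor toward C5. The forecaster judged that the charge would be moderate, so the response to the ring should be muted. The forecaster concluded that the 2-fluorophenyl member would have the lower barrier. It guessed a size for the gap as well.

The level is ωB97M-V/def2-TZVP//B3LYP-D3(BJ)/def2-SVP in the gas phase and the energies are given in electronic energy, unless something else is named; a barrier is counted from the reactant at its lowest located minimum. On the order of the two members, the blind forecast that the 2-fluorophenyl member would have the lower barrier holds: the barrier in electronic energy above the reactant at its lowest located minimum at ωB97M-V/def2-TZVP//B3LYP-D3(BJ)/def2-SVP in the gas phase for the 2-fluorophenyl member, 49.6 kcal/mol, is lower than that for the pentafluorophenyl member, 51.3 kcal/mol. Now the difference itself: the barrier in electronic energy above the reactant at its lowest located minimum at ωB97M-V/def2-TZVP//B3LYP-D3(BJ)/def2-SVP in the gas phase of the pentafluorophenyl member lies 1.7 kcal/mol above that of the 2-fluorophenyl member. As for its size, the blind forecast of 2.0 kcal/mol for the gap by which the 2-fluorophenyl member would lie below the other, both barriers taken in electronic energy above the reactant at its lowest located minimum at ωB97M-V/def2-TZVP//B3LYP-D3(BJ)/def2-SVP in the gas phase, came out 0.3 kcal/mol too large, which counts as a hit.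

Now I go through the transition states bond by bond. By bond order is meant the Wiberg bond order in the IAO basis, at B3LYP-D3(BJ)/def2-SVP. The group stands on C5. The next bond to ask about is C5-O9. At the transition state of the 2-fluorophenyl member, C5-O9 is further along than H3-O1, and at the transition state of the 2-fluorophenyl member, C5-O9 is further along than H3-C3. I turn to the pentafluorophenyl member. C5-O9 is further along than H3-O1 at the transition state of the pentafluorophenyl member, and C5-O9 is further along than H3-C3 at the transition state of the pentafluorophenyl member.

H3-O1 and H3-C3 are the bonds left to check across both members, and then the evenness of the whole change. The two members are about the same in the mean share of their change in bond order that the three forming and breaking bonds have made, the share of its change in bond order that H3-O1 has made, the share of its change in bond order that H3-C3 has made, the share of its change in bond order that C5-O9 has made and the synchronicity, all at the transition state. Where on the path does each saddle point sit? The transition state is central in both members.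

Where does the step end? The reaction energy in electronic energy between the separate, relaxed molecules of the two sides at ωB97M-V/def2-TZVP//B3LYP-D3(BJ)/def2-SVP in the gas phase for the 2-fluorophenyl member, 18.3 kcal/mol, and that for the pentafluorophenyl member, 17.8 kcal/mol, are about the same. The products are `C=Cc1ccccc1F` or `C=Cc1c(F)c(F)c(F)c(F)c1F`, each with `O=CO`.

A second pair of barriers remains for me to read. The barrier in electronic energy above the reactant at its lowest located minimum at B3LYP-D3(BJ)/def2-SVP in the gas phase for the 2-fluorophenyl member, 43.5 kcal/mol, is lower than that for the pentafluorophenyl member, 44.8 kcal/mol.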